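In `CC(=O)OCC[S:7]C`, sulfur S7 carries a methyl group and a chain of two methylene groups, and that chain ends at the oxygen of an acetate ester. In `C1CC1[CH2:6][Br:3]`, the methylene carbon C6 carries bromine Br3 and is joined to a ring. That ring is made of three carbon atoms.

The reaction as drawn is `CC(=O)OCC[S:7]C.C1CC1[CH2:6][Br:3]>>CC(=O)OCC[S@@+:7](C)[CH2:6]C1CC1.[Br-:3]`. S7-C6 forms and C6-Br3 breaks in the same step. The product on the left of the dot bears a positive formal charge on sulfur, and the bromine ends up as bromide, with a negative charge. As drawn, from left to right, this step is a bimolecular alkylation of a sulfide by an alkyl halide to a sulfonium salt.

How high does this step climb? One saddle point can be quoted in several kinds of energy, and each kind has a number of its own. Which number goes with which kind?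

The reference has to be fixed here: energies are given in electronic energy at ωB97M-V/def2-TZVP//B3LYP-D3(BJ)/ma-def2-SVP (with p functions on hydrogen) in a conductor-like polarizable continuum model of acetonitrile, unless something else is named, and a barrier is counted from the separated molecules; the geometries were optimised in that medium too. The saddle point of this step has a barrier in electronic energy above the separated molecules at ωB97M-V/def2-TZVP//B3LYP-D3(BJ)/ma-def2-SVP (with p functions on hydrogen) in a conductor-like polarizable continuum model of acetonitrile that comes to 15.4 kcal/mol.

What does zero-point energy do to that bare electronic figure? Here, going from electronic energy to electronic energy with zero-point energy at B3LYP-D3(BJ)/ma-def2-SVP (with p functions on hydrogen) in a conductor-like polarizable continuum model of acetonitrile moves the barrier, counted from the separated molecules, by 0.3 kcal/mol, which counts as about the same. The saddle point then has a barrier in electronic energy with zero-point energy above the separated molecules at ωB97M-V/def2-TZVP//B3LYP-D3(BJ)/ma-def2-SVP (with p functions on hydrogen) in a conductor-like polarizable continuum model of acetonitrile that comes to 15.7 kcal/mol.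

Enthalpy is the following kind on the way. What becomes of the barrier there? In the calculation, going from electronic energy to enthalpy at B3LYP-D3(BJ)/ma-def2-SVP (with p functions on hydrogen) in a conductor-like polarizable continuum model of acetonitrile moves the barrier, counted from the separated molecules, by 0.5 kcal/mol, which counts as about the same. This step has a barrier in enthalpy above the separated molecules at ωB97M-V/def2-TZVP//B3LYP-D3(BJ)/ma-def2-SVP (with p functions on hydrogen) in a conductor-like polarizable continuum model of acetonitrile that comes to 15.9 kcal/mol.

The free energy of activation is the free energy of the saddle point minus that of the starting molecules, both taken in a chosen standard state. Where does the barrier stand in this kind of energy? Here, going from electronic energy to free energy (harmonic, 1 atm) at B3LYP-D3(BJ)/ma-def2-SVP (with p functions on hydrogen) in a conductor-like polarizable continuum model of acetonitrile raises the barrier, counted from the separated molecules, by 12.5 kcal/mol. The step has a barrier in free energy (harmonic, 1 atm) above the separated molecules at ωB97M-V/def2-TZVP//B3LYP-D3(BJ)/ma-def2-SVP (with p functions on hydrogen) in a conductor-like polarizable continuum model of acetonitrile that comes to 27.9 kcal/mol.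

What happens when the low modes are handled in another way? The treatment after Grimme gives a barrier in free energy (low modes after Grimme, 1 atm) above the separated molecules at ωB97M-V/def2-TZVP//B3LYP-D3(BJ)/ma-def2-SVP (with p functions on hydrogen) in a conductor-like polarizable continuum model of acetonitrile that comes to 28.9 kcal/mol.

And what of the standard state? The harmonic treatment gives a barrier in free energy (harmonic, 1 M) above the separated molecules at ωB97M-V/def2-TZVP//B3LYP-D3(BJ)/ma-def2-SVP (with p functions on hydrogen) in a conductor-like polarizable continuum model of acetonitrile that comes to 26.0 kcal/mol. The treatment after Grimme gives a barrier in free energy (low modes after Grimme, 1 M) above the separated molecules at ωB97M-V/def2-TZVP//B3LYP-D3(BJ)/ma-def2-SVP (with p functions on hydrogen) in a conductor-like polarizable continuum model of acetonitrile that comes to 27.0 kcal/mol.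

Where does the step lead, once the saddle point is passed?

The geometry level gives a reaction energy of -9.3 kcal/mol in electronic energy between the minima at the two ends of the path at B3LYP-D3(BJ)/ma-def2-SVP (with p functions on hydrogen) in a conductor-like polarizable continuum model of acetonitrile.

The path ends with a reaction energy of -9.3 kcal/mol in electronic energy between the minima at the two ends of the path at ωB97M-V/def2-TZVP//B3LYP-D3(BJ)/ma-def2-SVP (with p functions on hydrogen) in a conductor-like polarizable continuum model of acetonitrile.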